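What does "the barrier" mean for this step, when one saddle point can be quoted as several different numbers?

Begin with the drawing: `O=[N+]([O-])c1ccc([N:4]=[N+:1]=[N-:3])cc1.C[C:5]#[C:8]Br>>C[c:5]1[n:4](-c2ccc([N+](=O)[O-])cc2)[n:1][n:3][c:8]1Br`. N4 carries the aryl ring with its para nitro group, and N1 stands between N4 and N3 in the azide chain. C5 and C8 are the two ends of the triple bond; C5 carries a methyl group and C8 carries a bromine atom. N4-C5 and N3-C8 are the new bonds. The product holds a ring of five atoms.

The step drawn here, read from left to right, is a 1,3-dipolar cycloaddition of an azide to an alkyne.

The forecaster reasoned that the nitro group would make the azide a weaker donor and a better acceptor. The forecaster judged that the methyl group and the bromine would leave the triple bond only slightly activated. The forecaster reasoned that neither partner was strongly polarized toward the other, so no strong lowering of the barrier should appear. It expected the two substituted ends of the alkyne to raise the barrier somewhat. The forecaster reasoned that turning the carbon-carbon pi bond and the azide unit into the new ring with its two sigma bonds should make the step downhill. It expected the methyl group and the bromine to trim that only slightly.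

Now for the energies. The level is ωB97M-V/def2-TZVP//B3LYP-D3(BJ)/def2-SVP in the gas phase and the energies are given in electronic energy, unless something else is named; a barrier is counted from the separated molecules. The calculation gives a 21.6 kcal/mol barrier in electronic energy above the separated molecules at ωB97M-V/def2-TZVP//B3LYP-D3(BJ)/def2-SVP in the gas phase. The blind forecast of 22.0 kcal/mol for the barrier in electronic energy above the separated molecules at ωB97M-V/def2-TZVP//B3LYP-D3(BJ)/def2-SVP in the gas phase came out 0.4 kcal/mol too high, which counts as a hit.

That is the bare electronic energy, so let us go through the other kinds in turn. Zero-point energy is the vibrational energy that a molecule keeps even at absolute zero. Adding it brings a 22.2 kcal/mol barrier in electronic energy with zero-point energy above the separated molecules at ωB97M-V/def2-TZVP//B3LYP-D3(BJ)/def2-SVP in the gas phase. Enthalpy comes next, with a 21.9 kcal/mol barrier in enthalpy above the separated molecules at ωB97M-V/def2-TZVP//B3LYP-D3(BJ)/def2-SVP in the gas phase. The next kind is free energy, and here the saddle point has a 33.4 kcal/mol barrier in free energy (harmonic, 1 atm) above the separated molecules at ωB97M-V/def2-TZVP//B3LYP-D3(BJ)/def2-SVP in the gas phase. Seen as a shift, going from electronic energy to free energy (harmonic, 1 atm) at B3LYP-D3(BJ)/def2-SVP in the gas phase raises the barrier, counted from the separated molecules, by 11.8 kcal/mol. The treatment of the low modes then brings a 34.7 kcal/mol barrier in free energy (low modes after Grimme, 1 atm) above the separated molecules at ωB97M-V/def2-TZVP//B3LYP-D3(BJ)/def2-SVP in the gas phase. The other standard state gives a 31.5 kcal/mol barrier in free energy (harmonic, 1 M) above the separated molecules at ωB97M-V/def2-TZVP//B3LYP-D3(BJ)/def2-SVP in the gas phase and a 32.8 kcal/mol barrier in free energy (low modes after Grimme, 1 M) above the separated molecules at ωB97M-V/def2-TZVP//B3LYP-D3(BJ)/def2-SVP in the gas phase.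

Now keep the geometries and change the method. The barrier in electronic energy above the separated molecules in the gas phase, always with the saddle point and the minima on both sides as optimised at B3LYP-D3(BJ)/def2-SVP, comes to 16.0 kcal/mol at B3LYP-D3(BJ)/def2-SVP, 20.7 kcal/mol at B3LYP/6-31G(d), 20.3 kcal/mol at M06-2X/6-31G(d), 16.7 kcal/mol at PBE0-D3(BJ)/def2-SVP and 21.6 kcal/mol at ωB97M-V/def2-TZVP. Taken one at a time, in electronic energy in the gas phase, the change from B3LYP-D3(BJ)/def2-SVP to B3LYP/6-31G(d)//B3LYP-D3(BJ)/def2-SVP raises the barrier, counted from the separated molecules, by 4.7 kcal/mol. Then, in electronic energy in the gas phase, the change from B3LYP-D3(BJ)/def2-SVP to M06-2X/6-31G(d)//B3LYP-D3(BJ)/def2-SVP raises the barrier, counted from the separated molecules, by 4.3 kcal/mol. Finally, in electronic energy in the gas phase, the change from B3LYP-D3(BJ)/def2-SVP to PBE0-D3(BJ)/def2-SVP//B3LYP-D3(BJ)/def2-SVP moves the barrier, counted from the separated molecules, by 0.7 kcal/mol, which counts as about the same.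

The continuum models come last. With acetonitrile, going from the gas phase to a conductor-like polarizable continuum model of acetonitrile at B3LYP-D3(BJ)/def2-SVP, in electronic energy, raises the barrier, counted from the separated molecules, by 1.2 kcal/mol, and going from the gas phase to the SMD (solvation model based on density) continuum model of acetonitrile at B3LYP-D3(BJ)/def2-SVP, in electronic energy, moves the barrier, counted from the separated molecules, by 0.0 kcal/mol, which counts as about the same. With toluene, going from the gas phase to a conductor-like polarizable continuum model of toluene at B3LYP-D3(BJ)/def2-SVP, in electronic energy, moves the barrier, counted from the separated molecules, by 0.7 kcal/mol, which counts as about the same, and going from the gas phase to the SMD (solvation model based on density) continuum model of toluene at B3LYP-D3(BJ)/def2-SVP, in electronic energy, moves the barrier, counted from the separated molecules, by 0.3 kcal/mol, which counts as about the same.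

So where does the step lead? The path ends with a -67.5 kcal/mol reaction energy in electronic energy between the minima at the two ends of the path at ωB97M-V/def2-TZVP//B3LYP-D3(BJ)/def2-SVP in the gas phase. The same path shows a -64.0 kcal/mol reaction energy in electronic energy between the minima at the two ends of the path at B3LYP-D3(BJ)/def2-SVP in the gas phase. The two sides stand at a -72.6 kcal/mol reaction energy in electronic energy between the separate, relaxed molecules of the two sides at ωB97M-V/def2-TZVP//B3LYP-D3(BJ)/def2-SVP in the gas phase. The blind forecast of -60.0 kcal/mol for the reaction energy in electronic energy between the separate, relaxed molecules of the two sides at ωB97M-V/def2-TZVP//B3LYP-D3(BJ)/def2-SVP in the gas phase came out 12.6 kcal/mol too high.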